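`c1ccc([C:1]#[N+:6][CH2-:5])cc1.FC(F)C[C:3]#[CH:7]`

The drawing shows what stands at the reacting atoms: a phenyl ring on C1, two hydrogens on C5, a difluoroethyl group on C3 and one hydrogen on C7, as in `c1ccc([C:1]#[N+:6][CH2-:5])cc1.FC(F)C[C:3]#[CH:7]>>FC(F)C[C:3]1=[CH:7][C:1](c2ccccc2)=[N:6][CH2:5]1`. As drawn, from left to right, this step is a 1,3-dipolar cycloaddition of a nitrile ylide to an alkyne.

The phenyl-bearing molecule is a chain of three heavy atoms, C1, N6 and C5. C1 is tied to N6 by a triple bond, and N6 carries the formal positive charge. C5 is a methylene carbon with the formal negative charge, joined to N6 by a single bond. The other molecule is a terminal alkyne: C7 is its end carbon and C3 its inner carbon. The side chain on C3 starts with a methylene group, and that methylene carries a carbon with two fluorines and one hydrogen.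

Two bonds form, C1-C7 and C5-C3. Each end of the three-atom chain bonds to one alkyne carbon: the carbon with the phenyl ring to the carbon with the hydrogen, and the methylene carbon to the carbon with the side chain. C7-C3, a triple bond in the alkyne, is a double bond in the product. New in the product is an uncharged five-membered ring, with a carbon-nitrogen double bond at C1 and a ring methylene at C5.

In this class two molecules meet at the saddle point; its barriers here are measured from the separated molecules, at B3LYP-D3(BJ)/def2-SVP, on that level's own geometries and harmonic frequencies, each gas ideal at 1 atm, 298.15 K. Three terms lead from the electronic barrier to the free energy of activation: zero-point energy, thermal enthalpy, and minus the temperature times the entropy, each as a change. In electronic energy the barrier is 5.2 kcal/mol, in free energy 17.0 kcal/mol: this step's correction comes to +11.8 kcal/mol. By itself the entropy term is +11.2 kcal/mol: two molecules that moved freely are one unit at the saddle point, and that motion is now vibration. 167 steps of the class are counted: their median correction is +12.6 kcal/mol, and four of five run from +11.6 kcal/mol to +13.7 kcal/mol; this step's correction lies inside that range. For a further step of the class: its electronic barrier plus 12.6 kcal/mol, margin 1.1 kcal/mol: enough in at least four of five counted steps. This step's own sum, 17.8 kcal/mol, misses the computed 17.0 kcal/mol by 0.8 kcal/mol: inside the margin.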